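Let us start with what stands on the board. We have `CCC[C:5]#[N+:7][S-:1]`, with a propyl chain on C5, a triple bond from C5 to N7, a formal plus on N7 and a formal minus on S1. S1 is bonded to N7 alone and bears no group at all, while C5 bears the chain. Its partner is `[CH2:2]=[CH:9]C1CC1`, where C9 carries a cyclopropyl ring and is double-bonded to C2, a bare methylene end. So the two ends of the first molecule differ, and the two alkene carbons differ as well: C9 is the substituted carbon, C2 the unsubstituted one.

Where does the fork lie? Each end of the first molecule must find a carbon of the alkene, and there are two ways to pair them. On the path we call substituted carbon at carbon, C5-C9 forms and S1-C2 forms: `CCC[C:5]#[N+:7][S-:1].C1CC1[CH:9]=[CH2:2]>>CCC[C:5]1=[N:7][S:1][CH2:2][C@H:9]1C1CC1`. On the path we call substituted carbon at sulfur, C5-C2 forms and S1-C9 forms: `CCC[C:5]#[N+:7][S-:1].C1CC1[CH:9]=[CH2:2]>>CCC[C:5]1=[N:7][S:1][C@@H:9](C2CC2)[CH2:2]1`. On both, C5-N7 is drawn triple in the reactant and double in the product, and C9-C2 drops to a single bond. The products, `CCCC1=NSC[C@H]1C1CC1` and `CCCC1=NS[C@@H](C2CC2)C1`, each hold a five-membered ring with nitrogen and sulfur side by side. The propyl chain stays on the ring carbon joined to nitrogen. What differs is the place of the cyclopropyl ring: next to that carbon in the one product, next to sulfur in the other.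

What should we look for, with only these drawings in hand? One would expect the alkene to carry its larger frontier coefficient on C2. The forecaster reasoned that the larger coefficient of the other molecule would lie on C5, so that C5 should join C2. It thought that the propyl chain on C5 and the cyclopropyl ring on C9 would get in each other's way across a short carbon-carbon bond. The forecaster argued that sulfur would form a longer bond and would tolerate a cyclopropyl neighbour with ease. The forecaster expected that the substituted carbon at sulfur path would have the lower barrier, and it guessed a figure for the gap between the two paths.

Energies are given in electronic energy at ωB97M-V/def2-TZVP//B3LYP-D3(BJ)/def2-SVP in the gas phase, unless something else is named, and a barrier is counted from the separated molecules. On the ordering of the two barriers, the blind forecast that the substituted carbon at sulfur path would have the lower barrier holds: the barrier in electronic energy above the separated molecules at ωB97M-V/def2-TZVP//B3LYP-D3(BJ)/def2-SVP in the gas phase on the substituted carbon at carbon path, 11.1 kcal/mol, is higher than that on the substituted carbon at sulfur path, 9.7 kcal/mol. The blind forecast of 3.0 kcal/mol for the gap by which the substituted carbon at sulfur path would lie below the other, both barriers taken in electronic energy above the separated molecules at ωB97M-V/def2-TZVP//B3LYP-D3(BJ)/def2-SVP in the gas phase, came out 1.6 kcal/mol too large, which counts as a hit.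

Now we keep the drawing in front of us and walk each pairing up to its transition state. Two bonds form on each path, and we want to see the pair of distances side by side. By bond order is meant the Wiberg bond order in the IAO basis, by charge the IAO charge, at B3LYP-D3(BJ)/def2-SVP. The optimised structure has C5-C9 at 2.26 Å and S1-C2 at 2.71 Å at the transition state of the substituted carbon at carbon path, and at the transition state of the substituted carbon at carbon path, C5-C9 and S1-C2 are about equally far along. The rival pairing shows C5-C2 at 2.18 Å and S1-C9 at 2.90 Å at the transition state of the substituted carbon at sulfur path. The transition state is early in both paths.

Where does that leave the two paths? The substituted carbon at sulfur path is favoured over the substituted carbon at carbon path, of the paths computed. In the calculation, the barrier in electronic energy above the separated molecules at ωB97M-V/def2-TZVP//B3LYP-D3(BJ)/def2-SVP in the gas phase of the substituted carbon at sulfur path lies 1.4 kcal/mol below that of the substituted carbon at carbon path. A second pair of barriers goes on the board too: the barrier in electronic energy above the separated molecules at B3LYP-D3(BJ)/def2-SVP in the gas phase on the substituted carbon at sulfur path, 4.2 kcal/mol, is lower than that on the substituted carbon at carbon path, 6.7 kcal/mol. And the products? Here the calculation tells us that the reaction energy in electronic energy between the separate, relaxed molecules of the two sides at ωB97M-V/def2-TZVP//B3LYP-D3(BJ)/def2-SVP in the gas phase on the substituted carbon at carbon path, -49.6 kcal/mol, and that on the substituted carbon at sulfur path, -50.3 kcal/mol, are about the same.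

Now we go round the reacting atoms, one at a time, and ask what each carries. At C5, the charge on C5 at the transition state of the substituted carbon at carbon path, 0.12 e, and that at the transition state of the substituted carbon at sulfur path, 0.12 e, are about the same. The alkene carbons carry -0.16 e on C9 at the transition state of the substituted carbon at carbon path and -0.28 e on C2. On the rival path they carry -0.32 e on C2 at the transition state of the substituted carbon at sulfur path and -0.10 e on C9. That leaves sulfur, and at S1, the charge on S1 at the transition state of the substituted carbon at carbon path, 0.00 e, is more positive than that at the transition state of the substituted carbon at sulfur path, -0.06 e.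

Does the charge on S1 at the transition state go along with the barrier in this pair?

In this pair the lower barrier in electronic energy above the separated molecules at ωB97M-V/def2-TZVP//B3LYP-D3(BJ)/def2-SVP in the gas phase goes with the more negative charge on S1 at the transition state.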